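`[CH2:7]=[N+:5]=[N-:3].CC(C)N(C)[C:6]#[N:9]>>CC(C)N(C)[C:6]1=[N:9][N:3]=[N:5][CH2:7]1`

`[CH2:7]=[N+:5]=[N-:3].CCN(C)[C:6]#[N:9]>>CCN(C)[C:6]1=[N:9][N:3]=[N:5][CH2:7]1`

The two reactions shown share their class: either one, taken from left to right as drawn, is a 1,3-dipolar cycloaddition of a diazo compound to a cyano group.

One group differs between the two drawings: the isopropyl member has an isopropyl group on the nitrogen that holds the cyano group, and the ethyl member has an ethyl group on that same nitrogen. The isopropyl group joins that nitrogen through a carbon holding two methyl groups, the ethyl group through a carbon holding one. On the left of each arrow stand two separate molecules. One is the diazo compound, a chain of three atoms with the methylene carbon C7 at one end, N5 in the middle with a positive charge, and N3 at the other end with a negative charge. The other carries the cyano group, C6 triple-bonded to N9. On the right of each arrow stands one molecule with a five-membered ring, running C6, N9, N3, N5, C7 and back to C6, and its ring atoms carry no formal charges. Two bonds form: C7-C6 and N3-N9. No bond breaks outright: C7-N5 drops to a single bond and C6-N9 drops to a double bond. The changed group stands further off, on the nitrogen next to C6, on both sides: that nitrogen is bonded to the cyano carbon on the left and to the ring carbon on the right.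

Right-hand side less left-hand side, taken between the separate, relaxed molecules of the two sides: that is either member's reaction energy; only the kind of energy changes; level and medium stay B3LYP-D3(BJ)/def2-SVP and the gas phase; reactants and products keep the structures optimised at B3LYP-D3(BJ)/def2-SVP, where their harmonic frequencies are computed as well; two reaction energies within 1.0 kcal/mol of each other are too close to call; otherwise the more negative one is named as the lower; free energy is meant at 298.15 K, with each molecule as an ideal gas at 1 atm; a product that is one molecule has less free motion than the two reactants had, and only the free energy counts that loss of entropy. In electronic energy the reaction energy of the isopropyl member is -23.2 kcal/mol and that of the ethyl member -24.5 kcal/mol; the difference comes to 1.3 kcal/mol, and the lower value belongs to the ethyl member. In free energy, -6.6 kcal/mol is computed as the reaction energy of the isopropyl member, -7.1 kcal/mol as that of the ethyl member; neither is named as the lower, since 0.5 kcal/mol is too close to call. On paper, the ethyl member's reaction forwards and the isopropyl member's backwards add up to an exchange, whose energy is the ethyl member's reaction energy less the isopropyl member's. The shifts from electronic energy to free energy are +16.6 kcal/mol (the isopropyl member) and +17.4 kcal/mol (the ethyl member); with its sign, the difference is -1.3 kcal/mol before and -0.5 kcal/mol after the change, 0.8 kcal/mol apart. For 50 counted pairs from 40 reactions of the class, the median sizes are 17.0 kcal/mol for the shift of a reaction energy and 0.5 kcal/mol for the change of a difference; in eight pairs out of ten the change stays at 1.3 kcal/mol or less; a lower member can be named in electronic energy in 41 pairs: in free energy the same member is lower in 31, the other in none, and the call is too close in 10; this pair was itself counted for the class. If a pair is a new one of this class, the difference in electronic energy serves as the estimate in free energy, to within 1.3 kcal/mol eight times out of ten; the ranking is kept in 31 of 41 ranked pairs; for a single reaction energy the median shift is 17.0 kcal/mol: at least twice a difference's 0.5 kcal/mol; the accuracy of the harmonic treatment is not what these counts test. This pair: a change of 0.8 kcal/mol in the difference, within the 1.3 kcal/mol that covers eight pairs in ten; and a ranking is possible in electronic energy (the ethyl member lower) but not in free energy.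

How often such an estimate holds was counted on some computed cases of the class; for further cases it may hold less often.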